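`Cl[c:7]1o[cH:2][cH:6][cH:1]1.COC(=O)[C:4](F)=[CH2:3]>>COC(=O)[C@:4]1(F)[C@H:2]2O[C@:7](Cl)([CH:1]=[CH:6]2)[CH2:3]1`

`Cl[c:7]1o[cH:2][cH:6][cH:1]1.COC(=O)[C:4](Br)=[CH2:3]>>COC(=O)[C@:4]1(Br)[C@H:2]2O[C@:7](Cl)([CH:1]=[CH:6]2)[CH2:3]1`

The two reactions drawn here belong to one class: read from left to right, each is a Diels-Alder reaction.

The single change between the two structures lies on C4: the fluoro member carries fluorine there, the bromo member bromine. The diene is the same in both, a furan ring in which C7 and C2 flank the ring oxygen; C7 bears chlorine and C2 bears hydrogen, while C1 and C6 are the inner carbons, with C1 joined to C7 and C6 joined to C2. The dienophile is a methyl acrylate whose double bond runs from C3, a methylene end, to C4, which also bears the methoxycarbonyl group. Two carbon-carbon bonds form, C7-C3 and C2-C4, and no bond breaks. C7-C1 drops to a single bond, C6-C2 drops to a single bond, C3-C4 drops to a single bond, and C1-C6 rises to a double bond. The changed halogen therefore stands directly on a reacting atom, one that gains a bond. Each product is bicyclic: a six-membered carbocycle of C7, C1, C6, C2, C4 and C3, bridged between C7 and C2 by the ring oxygen, with chlorine on the bridgehead C7 and the halogen and ester on C4.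

At 1.0 kcal/mol or less a gap counts as too close to call; the energies in both media rest on the geometries optimised in the gas phase; all barriers here are electronic energies from one level, B3LYP-D3(BJ)/def2-SVP; the two barriers have the same kind of zero: the separated molecules.

In the gas phase the barrier is 16.1 kcal/mol for the fluoro member and 13.4 kcal/mol for the bromo member, a gap of 2.7 kcal/mol with the bromo member as the lower.

The fluoro member comes to a barrier of 15.7 kcal/mol in a conductor-like polarizable continuum model of acetonitrile, the bromo member to one of 12.9 kcal/mol, a gap of 2.8 kcal/mol with the bromo member as the lower.

Set against the gas phase, the conductor-like model of acetonitrile moves the fluoro member's barrier by -0.4 kcal/mol and the bromo member's by -0.5 kcal/mol; with its sign, as the bromo member's barrier less the fluoro member's, the gap reads -2.7 kcal/mol and then -2.8 kcal/mol: a move of 0.1 kcal/mol.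

Over 3,459 counted pairs, made of 3,704 reactions of this class, 0.8 kcal/mol is the median size of a barrier's move and 0.4 kcal/mol that of a gap's; eight of ten gaps move by 1.0 kcal/mol or less; counted over the 2,014 pairs whose gap is called in the gas phase: the same order in the conductor-like model of acetonitrile in 1,714, the other order in 3, too close to call in 297; the count takes in this pair too.

With a further pair of the class in view, what the gap is in the gas phase serves as the estimate in the conductor-like model of acetonitrile, and eight of ten stay within 1.0 kcal/mol of that; a barrier by itself moves by 0.8 kcal/mol in the median, at least twice as far as a gap (0.4 kcal/mol); these numbers leave aside how near the continuum model comes to the truth.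

For this pair the gap's move is 0.1 kcal/mol: within the 1.0 kcal/mol that covers eight cases of ten; the bromo member has the lower barrier in the gas phase and in the conductor-like model of acetonitrile alike: the order holds.

How often such an estimate holds was counted on some computed cases of the class; for further cases it may hold less often.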